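Two bonds have to be made in `CC(=O)[C:7]#[N+:9][S-:5].COC[C:8]#[N:3]>>COC[c:8]1[s:5][n:9][c:7](C(C)=O)[n:3]1`: C7-N3 and S5-C8. No link between atoms has to be broken. C7-N9 and N3-C8 are triple bonds in the reactants, and both stand as ring bonds in the product.

Which atoms carry what? In `CC(=O)[C:7]#[N+:9][S-:5]` the acetyl group stands on C7, N9 lies between C7 and S5, N9 bears the formal positive charge and S5 the formal negative one. In `COC[C:8]#[N:3]` the methoxymethyl group stands on C8, and C8 is joined to N3 by the triple bond. The product `COC[c:8]1[n:3][c:7](C(C)=O)[n:9][s:5]1` has no formal charges. Its five-membered ring runs S5, N9, C7, N3, C8 and back to S5, with the acetyl group on C7 and the methoxymethyl group on C8. As drawn, from left to right, this step is a 1,3-dipolar cycloaddition of a nitrile sulfide to a nitrile.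

What does the step cost? The saddle point and the minima on both sides were optimised at B3LYP-D3(BJ)/def2-SVP, and every other level named here is a single point on those geometries. How high is the barrier at the geometry's own level, what does the choice of zero do to it, and what do the other levels make of these structures? Energies are given in electronic energy at B3LYP-D3(BJ)/def2-SVP in the gas phase, unless something else is named, and a barrier is counted from the separated molecules.

For the two reactants coming together, the calculation finds a barrier of 0.5 kcal/mol in electronic energy above the separated molecules at B3LYP-D3(BJ)/def2-SVP in the gas phase.

And from the complex that the two partners form? From there the step shows a barrier of 10.0 kcal/mol in electronic energy above the complex of the two partners at B3LYP-D3(BJ)/def2-SVP in the gas phase. Counted from the complex of the two partners the barrier in electronic energy at B3LYP-D3(BJ)/def2-SVP in the gas phase is 9.5 kcal/mol higher than counted from the separated molecules. Keep basis-set superposition in mind: with a double-zeta basis, partners that sit close use each other's basis functions, so the complex and the saddle point both come out a few kcal/mol too low relative to the separated molecules.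

What separates the two ends of the step? Here the computed value is a reaction energy of -54.9 kcal/mol in electronic energy between the separate, relaxed molecules of the two sides at B3LYP-D3(BJ)/def2-SVP in the gas phase.

The next level is M06-2X/6-31G(d), and two questions stand: what does it give for the saddle point, and what for the two ends? For the saddle point this single point yields a barrier of 3.9 kcal/mol in electronic energy above the separated molecules at M06-2X/6-31G(d)//B3LYP-D3(BJ)/def2-SVP in the gas phase. For the two ends it yields a reaction energy of -58.7 kcal/mol in electronic energy between the separate, relaxed molecules of the two sides at M06-2X/6-31G(d)//B3LYP-D3(BJ)/def2-SVP in the gas phase. Going from B3LYP-D3(BJ)/def2-SVP to M06-2X/6-31G(d)//B3LYP-D3(BJ)/def2-SVP, in electronic energy in the gas phase, raises the barrier, counted from the separated molecules, by 3.4 kcal/mol.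

One further level remains, ωB97M-V/def2-TZVP, and the same two questions stand. The saddle point comes out with a barrier of 4.1 kcal/mol in electronic energy above the separated molecules at ωB97M-V/def2-TZVP//B3LYP-D3(BJ)/def2-SVP in the gas phase. The two ends come out with a reaction energy of -61.9 kcal/mol in electronic energy between the separate, relaxed molecules of the two sides at ωB97M-V/def2-TZVP//B3LYP-D3(BJ)/def2-SVP in the gas phase. Going from B3LYP-D3(BJ)/def2-SVP to ωB97M-V/def2-TZVP//B3LYP-D3(BJ)/def2-SVP, in electronic energy in the gas phase, raises the barrier, counted from the separated molecules, by 3.6 kcal/mol.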